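`C[C@H:2]1[CH:5]=[C:9](Cl)[CH2:8][C:3](=O)[O:6]1`

A methyl group sits on C2, next to the ring oxygen O6, and a chlorine sits on C9, in this drawing: `C[C@H:2]1[CH:5]=[C:9](Cl)[CH2:8][C:3](=O)[O:6]1>>C/[CH:2]=[CH:5]\[C:9](Cl)=[CH2:8].O=[C:3]=[O:6]`. C9 is double-bonded to C5, and C8 is the ring methylene between C9 and the carbonyl carbon C3. The ring has six atoms. C8-C3 and C2-O6 break, carbon dioxide leaves, and a chlorinated diene stays behind. C8-C9 rises to a double bond, C5-C2 rises to a double bond, O6-C3 rises to a double bond and C9-C5 drops to a single bond.

The step drawn here, read from left to right, is a retro-hetero-Diels-Alder loss of carbon dioxide from a 3,6-dihydro-2-pyranone to a diene.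

The forecaster pictured one cyclic transition state in which both breaking bonds would stretch at once. The forecaster reasoned from that picture to its figure for the barrier. The forecaster reasoned that the strong second carbonyl pi bond of carbon dioxide would help pay for the two lost sigma bonds. It thought the cis geometry of the C2-C5 double bond would add a cost, but mistakenly took that geometry to be forced by the ring, when the methyl group could also turn outward to give the trans isomer. The forecaster expected the reaction energy to stay uphill in the end.

For the energies, the level is ωB97M-V/def2-TZVP//B3LYP-D3(BJ)/def2-SVP in the gas phase and the energies are given in electronic energy, unless something else is named; a barrier is counted from the reactant at its lowest located minimum. How high is the climb? The calculation arrives at a barrier in electronic energy above the reactant at its lowest located minimum at ωB97M-V/def2-TZVP//B3LYP-D3(BJ)/def2-SVP in the gas phase that comes to 48.5 kcal/mol. The blind forecast of 42.0 kcal/mol for the barrier in electronic energy above the reactant at its lowest located minimum at ωB97M-V/def2-TZVP//B3LYP-D3(BJ)/def2-SVP in the gas phase came out 6.5 kcal/mol too low.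

The same saddle point can carry other numbers. The next kind of energy in line brings a barrier in electronic energy with zero-point energy above the reactant at its lowest located minimum at ωB97M-V/def2-TZVP//B3LYP-D3(BJ)/def2-SVP in the gas phase that comes to 45.9 kcal/mol. Then comes a barrier in enthalpy above the reactant at its lowest located minimum at ωB97M-V/def2-TZVP//B3LYP-D3(BJ)/def2-SVP in the gas phase that comes to 46.1 kcal/mol. Beside that stands a barrier in free energy (harmonic, 1 atm) above the reactant at its lowest located minimum at ωB97M-V/def2-TZVP//B3LYP-D3(BJ)/def2-SVP in the gas phase that comes to 46.3 kcal/mol.

The treatment of low modes after Grimme puts each vibration's entropy between that of a harmonic oscillator and that of a free rotor, the softer vibrations closer to the rotor, while zero-point energy and enthalpy stay harmonic. With that treatment the calculation has a barrier in free energy (low modes after Grimme, 1 atm) above the reactant at its lowest located minimum at ωB97M-V/def2-TZVP//B3LYP-D3(BJ)/def2-SVP in the gas phase that comes to 45.9 kcal/mol. The other standard state brings two further figures, a barrier in free energy (harmonic, 1 M) above the reactant at its lowest located minimum at ωB97M-V/def2-TZVP//B3LYP-D3(BJ)/def2-SVP in the gas phase that comes to 46.3 kcal/mol and a barrier in free energy (low modes after Grimme, 1 M) above the reactant at its lowest located minimum at ωB97M-V/def2-TZVP//B3LYP-D3(BJ)/def2-SVP in the gas phase that comes to 45.9 kcal/mol.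

Next, the starting point of the count. The minimum at the reactant end of the path is a starting point of its own. That start yields a barrier in electronic energy above the minimum at the reactant end of the path at ωB97M-V/def2-TZVP//B3LYP-D3(BJ)/def2-SVP in the gas phase that comes to 48.5 kcal/mol.

Now where the step leads. The calculation reaches a reaction energy of 6.8 kcal/mol in electronic energy between the separate, relaxed molecules of the two sides at ωB97M-V/def2-TZVP//B3LYP-D3(BJ)/def2-SVP in the gas phase. The blind forecast of 6.0 kcal/mol for the reaction energy in electronic energy between the separate, relaxed molecules of the two sides at ωB97M-V/def2-TZVP//B3LYP-D3(BJ)/def2-SVP in the gas phase came out 0.8 kcal/mol too low, which counts as a hit. The path itself brings a reaction energy of 2.1 kcal/mol in electronic energy between the minima at the two ends of the path at ωB97M-V/def2-TZVP//B3LYP-D3(BJ)/def2-SVP in the gas phase. A second figure stands beside it, a reaction energy of 1.0 kcal/mol in electronic energy between the minima at the two ends of the path at B3LYP-D3(BJ)/def2-SVP in the gas phase.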